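`C/[CH:1]=[N+:8](/C)[O-:2].FC(F)(F)[C:5]#[CH:3]`

Two bonds to make: C1-C3 forms, joining the nitrone carbon to the terminal alkyne carbon, and O2-C5 forms, joining the nitrone oxygen to the substituted alkyne carbon. Nothing has to break outright, as drawn: C1-N8 drops to a single bond, and C3-C5 drops from a triple to a double bond. The whole change on one line: `C/[CH:1]=[N+:8](/C)[O-:2].FC(F)(F)[C:5]#[CH:3]>>C[C@H:1]1[N:8](C)[O:2][C:5](C(F)(F)F)=[CH:3]1`.

One molecule is the small nitrone `C/[CH:1]=[N+:8](/C)[O-:2]`. C1 carries a methyl group and a hydrogen and is double-bonded to N8. N8 carries a second methyl group and O2, with a formal positive charge on N8 and a formal negative charge on O2. So C1, N8 and O2 make a chain of three atoms, and its two ends, C1 and O2, are the atoms that take on new partners. N8 gains no new neighbour.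

The other molecule is the terminal alkyne `FC(F)(F)[C:5]#[CH:3]`. C3 carries a hydrogen, and C5 carries the trifluoromethyl group.

At the transition state the reacting atoms C1, N8, O2, C5 and C3 form a ring of five atoms.

The product is `C[C@H:1]1[N:8](C)[O:2][C:5](C(F)(F)F)=[CH:3]1`, a neutral molecule with a five-membered ring. Going round it: C1 to N8, N8 to O2, O2 to C5, C5 to C3, and C3 back to C1. That makes one oxygen, one nitrogen and three carbons in the ring. C1 keeps its methyl group and its hydrogen, now has four single bonds, and is drawn with a defined configuration. N8 keeps its methyl group. The trifluoromethyl group stays on C5, which is bonded to O2 in the ring and sits at one end of the ring's double bond. C3, at the other end of that double bond, keeps its hydrogen.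

As drawn, this reaction is a 1,3-dipolar cycloaddition of a nitrone to an alkyne; a card of that class is counted over 34 such reactions that we have computed ourselves, each with a path that joins its two ends; all of them vary in the group on the nitrone's carbon and in the group on the triple bond. At ωB97M-V/def2-TZVP//B3LYP-D3(BJ)/def2-SVP in the gas phase, all energies are electronic; a barrier counts from the separated molecules. From 8.3 kcal/mol to 14.9 kcal/mol run the middle eight tenths of the card's barriers; the median of all is 10.7 kcal/mol. How far such an estimate carries, the members show: left out in turn and given the median of the others, they are missed by 1.8 kcal/mol on the mean; for 65% of them the estimate lies within two kcal/mol. For this reaction the estimate, the median of the other members, is 10.7 kcal/mol. The barrier from the calculation itself is 9.8 kcal/mol. Against the card's middle eight tenths this barrier lies inside the span. At 0.9 kcal/mol too high, the estimate's miss is smaller than the card's mean error of 1.8 kcal/mol. At the saddle point, for C1-C3 eight of ten of the card's reactions have 2.05 Å to 2.23 Å, the card estimates 2.17 Å, and the calculation gives 2.23 Å; for O2-C5 eight of ten of the card's reactions have 2.03 Å to 2.27 Å, the card estimates 2.11 Å, and the calculation gives 2.10 Å. As judged by how far its bonds have changed, the saddle point is early.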